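The question is which bonds change between the named atoms of the step below, and how high its barrier is.

In `Cc1cccc([S@@H+:4][Si-:2](C)C)c1>>Cc1cccc([S:4][SiH:2](C)C)c1`, the structure on the left has sulfur S4 bearing three groups: a methyl-substituted benzene ring, the hydrogen H4 and the silicon Si2, and Si2 bears two methyl groups besides S4.

As drawn, from left to right, this step is a shift of a hydrogen from sulfur to silicon in the Lewis adduct of a silylene with a single thiol molecule, the second half of the insertion into the S-H bond, computed in the gas phase.

The reactant `Cc1cccc([SH+:4][Si-:2](C)C)c1` is one molecule, drawn with a formal positive charge on S4 and a formal negative charge on the neighbouring Si2. The methyl group of the ring stands meta to the ring carbon that carries S4. The labelled drawing marks a defined configuration at S4, which has three different groups on it. Si2 carries no hydrogen in this structure, and H4 is the one hydrogen on S4. One bond breaks and one forms as drawn, and both involve H4: the S4-H4 bond breaks and the Si2-H4 bond forms in the same step. In the product `Cc1cccc([S:4][SiH:2](C)C)c1`, the new bond is Si2-H4. Si2 now has four neighbours, namely the former H4, two methyl groups and S4, while S4 bears the ring and Si2 and has no stereocentre marked. Neither atom carries a formal charge in this structure.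

B3LYP-D3(BJ)/def2-SVP for energies, geometries and harmonic frequencies alike, an ideal gas at 298.15 K and 1 atm; in this class one molecule passes through the saddle point, and barriers count from the reactant at its lowest located minimum. To the electronic barrier are added the changes in zero-point energy and thermal enthalpy and the entropy term, which is minus the temperature times the change in entropy. A barrier of 5.1 kcal/mol in free energy stands beside this step's electronic barrier of 7.6 kcal/mol: the correction is -2.5 kcal/mol. Taken alone the entropy term amounts to -0.2 kcal/mol; with one molecule, translation is kept and rotation nearly so, and what changes is vibration. The class is counted over 141 steps: their median correction is -2.2 kcal/mol, and four in five of them fall between -2.8 kcal/mol and -1.7 kcal/mol; the step told here lies inside that range. To estimate a further step of this class, take 2.2 kcal/mol off its electronic barrier and expect to be within 0.6 kcal/mol, as for at least four in five counted steps. Here: 5.4 kcal/mol with the median correction, 5.1 kcal/mol by the calculation: 0.3 kcal/mol apart, inside the margin.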